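`C1C[C:8](=[O+:5][O-:3])C1.CC(=O)OCC[SH:4]`

C8-S4 and O3-H4 have to be made and S4-H4 has to be broken in `C1C[C:8](=[O+:5][O-:3])C1.CC(=O)OCC[SH:4]>>CC(=O)OCC[S:4][C:8]1([O:5][OH:3])CCC1`. The step drawn here, read from left to right, is an addition of the S-H bond of a single thiol molecule across a carbonyl oxide, computed in the gas phase.

The carbonyl oxide is a four-membered carbon ring with one ring atom, C8, doubly bonded to O5. O5 carries a formal positive charge and is bonded in turn to the terminal oxygen O3, which carries a formal negative charge. The thiol is an acetate ester of a two-carbon chain, and the chain ends in the sulfur S4, which bears the hydrogen H4. The product is one neutral molecule, with no formal charge on any atom. In it, the new bond C8-S4 joins the sulfur to the ring carbon, and C8-O5 drops to a single bond. H4 passes from S4 to O3. C8 now has four neighbours: two ring carbons, S4 and O5. O5 links C8 to O3, and O3 with H4 completes a hydroperoxide group on the ring. The sulfur has two carbon neighbours, C8 and the end of the chain.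

All energies are electronic energies in the gas phase; each reaction energy is taken between the separate, relaxed molecules of the two sides; one set of geometries, optimised at B3LYP-D3(BJ)/def2-SVP, serves both levels. The reaction energy of this step is -55.0 kcal/mol at B3LYP-D3(BJ)/def2-SVP, -47.5 kcal/mol at B3LYP-D3(BJ)/def2-TZVP; that is a shift of +7.5 kcal/mol. Within the class, over 92 counted steps, the median shift is +6.0 kcal/mol and eight of ten fall between +5.2 kcal/mol and +7.4 kcal/mol; this step, one of those counted, lies over that span. With a further step of this class in hand, the estimate of the reaction energy at B3LYP-D3(BJ)/def2-TZVP is the value at B3LYP-D3(BJ)/def2-SVP plus 6.0 kcal/mol, with a margin of 1.4 kcal/mol (how far that span reaches from its median); such a margin covers the move from one level to the other and says nothing of the error left at the second. Applied to this step, the rule turns -55.0 kcal/mol into -49.0 kcal/mol (plus 6.0 kcal/mol); the calculation at B3LYP-D3(BJ)/def2-TZVP has -47.5 kcal/mol; the difference, 1.5 kcal/mol, is outside the margin; the rule aside, 7.5 kcal/mol separates the value at B3LYP-D3(BJ)/def2-SVP from the value at B3LYP-D3(BJ)/def2-TZVP.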